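Start with the partners as drawn. The azomethine ylide `CC/[CH:8]=[N+:6](/C)[CH2-:7]` has an ethyl group on C8, a methyl group on N6 and only hydrogens on C7; N6 carries the positive formal charge and C7 the negative one. The alkyne `CO[C:5]#[CH:4]` has a methoxy group on C5 and a hydrogen on C4. Each partner therefore has one substituted and one unsubstituted reacting carbon.

Which ends can meet? Each partner offers two reacting carbons, so two pairings exist, and each pairing forms two new carbon-carbon bonds and closes a five-membered ring. In the path named substituted carbon at unsubstituted carbon, C8 bonds to C4 and C7 bonds to C5: `CC/[CH:8]=[N+:6](/C)[CH2-:7].CO[C:5]#[CH:4]>>CC[C@@H:8]1[N:6](C)[CH2:7][C:5](OC)=[CH:4]1`. The ring that results, `CC[C@H:8]1[CH:4]=[C:5](OC)[CH2:7][N:6]1C`, has the ethyl-bearing carbon joined to the hydrogen-bearing alkene carbon. In the path named substituted carbon at substituted carbon, C8 bonds to C5 and C7 bonds to C4: `CC/[CH:8]=[N+:6](/C)[CH2-:7].CO[C:5]#[CH:4]>>CC[C@H:8]1[N:6](C)[CH2:7][CH:4]=[C:5]1OC`. Its ring, `CC[C@@H:8]1[C:5](OC)=[CH:4][CH2:7][N:6]1C`, has the ethyl-bearing C8 joined directly to the methoxy-bearing C5. On both paths C8-N6 drops to a single bond, and C4 and C5 end up joined by a double bond.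

Which pairing should have the lower barrier? The forecaster reasoned that C7 would carry the larger share of negative charge and that C8 would be the more electrophilic end. It reasoned that the methoxy group would leave C5 best suited to accept electron density and that C4 would be the better donor. The forecaster expected that C7 would pair naturally with C5 and C8 with C4, with the ethyl and methoxy groups on non-adjacent ring carbons. The forecaster thought that the other pairing would force the two substituted ends together in a mismatch of polarity. The forecaster expected that the substituted carbon at unsubstituted carbon path would have the lower barrier.

What follows is electronic energy at ωB97M-V/def2-TZVP on geometries from B3LYP-D3(BJ)/def2-SVP in the gas phase wherever nothing else is named, with each barrier counted from the separated molecules. The blind forecast that the substituted carbon at unsubstituted carbon path would have the lower barrier does not hold: the barrier in electronic energy above the separated molecules at ωB97M-V/def2-TZVP//B3LYP-D3(BJ)/def2-SVP in the gas phase on the substituted carbon at substituted carbon path, 1.2 kcal/mol, and that on the substituted carbon at unsubstituted carbon path, 1.1 kcal/mol, are about the same.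

How far apart do the two barriers lie? The barrier in electronic energy above the separated molecules at ωB97M-V/def2-TZVP//B3LYP-D3(BJ)/def2-SVP in the gas phase of the substituted carbon at unsubstituted carbon path and that of the substituted carbon at substituted carbon path lie 0.1 kcal/mol apart, which counts as about the same. The substituted carbon at unsubstituted carbon path and the substituted carbon at substituted carbon path lie too close to name a winner.

What do the two saddle points look like? In each, the reacting atoms form a ring of five atoms. The bond orders are of Wiberg's kind, in the IAO basis and the charges are IAO charges, at B3LYP-D3(BJ)/def2-SVP. The transition state is early in both paths. Take the substituted carbon at unsubstituted carbon path: C8-C4 at the transition state of the substituted carbon at unsubstituted carbon path, 2.76 Å, is longer than C7-C5, 2.45 Å. As for progress along the two bonds, C7-C5 and C8-C4 are about equally far along at the transition state of the substituted carbon at unsubstituted carbon path. Now the substituted carbon at substituted carbon path: C7-C4 at the transition state of the substituted carbon at substituted carbon path, 2.77 Å, is longer than C8-C5, 2.41 Å. On progress there, at the transition state of the substituted carbon at substituted carbon path, C8-C5 and C7-C4 are about equally far along.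

What of the charges? The two paths are about the same in the charge on C8 and the charge on C7, all at the transition state. On the alkyne carbons, one finds -0.38 e on C4 at the transition state of the substituted carbon at unsubstituted carbon path and 0.12 e on C5. The other path shows -0.38 e on C4 at the transition state of the substituted carbon at substituted carbon path and 0.11 e on C5.

And the ring products? The reaction energy in electronic energy between the separate, relaxed molecules of the two sides at ωB97M-V/def2-TZVP//B3LYP-D3(BJ)/def2-SVP in the gas phase on the substituted carbon at substituted carbon path, -97.5 kcal/mol, and that on the substituted carbon at unsubstituted carbon path, -96.5 kcal/mol, are about the same. A second pair of barriers completes the comparison: the barrier in electronic energy above the separated molecules at B3LYP-D3(BJ)/def2-SVP in the gas phase on the substituted carbon at substituted carbon path, -1.3 kcal/mol, and that on the substituted carbon at unsubstituted carbon path, -1.2 kcal/mol, are about the same.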